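Look first at what the forecaster had in front of it: the structures and the bonds that change, and not one number from the calculation. You have the same view now, so think along with it: `c1c(cc2nnn(-c3ccccc3)c2c1)NC(=O)c1c2ccccn2n[c:9]1[O-:3].C[CH2:8][Br:2]>>C(Nc1cc2c(n(-c3ccccc3)nn2)cc1)(=O)c1[c:9](nn2ccccc12)[O:3][CH2:8]C.[Br-:2]`

The drawing shows a substitution of halide by an aryloxide.

What can you read off the drawing? The substrate carries its negative charge on O3, and O3 is bonded to C9 of a fused ring system. The bromoethane has Br2 on its methylene carbon, C8. Two bonds are at stake: O3-C8 forms and C8-Br2 breaks. On the right, O3 is bonded to C8 and bromide stands alone. So ask yourself two things: how large is the barrier, and how long are those two bonds at the transition state?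

What did the forecaster make of this? The forecaster pictured O3 attacking C8 from the back, with bromide leaving from the opposite side in one concerted step. The forecaster reasoned that the charge on O3 would spread through C9 into the carboxamide carbonyl and the ring nitrogens. It reasoned that this would make O3 a weaker nucleophile. The forecaster expected the methyl group on C8 to add to the barrier. It judged bromide a good leaving group, but it thought the driving force would be small. From these points it guessed one value for the barrier. It inferred that C8-Br2 would be stretched at the transition state and that O3-C8 would remain longer than in the product. It guessed one length for each of these bonds.

Now for the calculation. A neural network potential named OrbMol v2 yielded both geometries and energies. Gas-phase free energy (low modes after Grimme, 298 K, 1 atm) is meant, counted from the two partners' complex, except where stated.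

How high is the climb? The calculation returns a barrier of 18.4 kcal/mol, and the blind forecast of 20.0 kcal/mol for the barrier came out 1.6 kcal/mol too high. The path was followed from one initial conformer.

Now the bonds. The charges and the Wiberg bond orders are from GFN2-xTB. How far have they changed? The calculation reports O3-C8 with a bond order of 0.31 at the transition state and C8-Br2 with a bond order of 0.53. Beside these stands C9-O3 with a bond order of 1.33.

Where has the charge gone? The substrate has given up charge at the saddle point, and the bromoethane has taken up charge at the transition state.

What about the lengths themselves? Take the bond to bromine: the bromoethane has C8-Br2 at 1.98 Å at the reactant end of the path. Next comes C8-Br2 at 2.47 Å in the transition state, and the guess of 2.38 Å for C8-Br2 lay 0.09 Å too short.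

And the new bond to oxygen? The product has O3-C8 of length 1.47 Å in the path's last minimum. Against that stands O3-C8 at 2.04 Å at the saddle, and the guess of 1.98 Å for O3-C8 was 0.06 Å too short. The potential was trained to match ωB97M-V/def2-TZVPD.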